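Two bonds have to be made in `ClC=[C:7]=[O:8].CO[C:5](C)=[C:3]=O>>CO[C@@:5]1(C)/[C:7](=C\Cl)[O:8][C:3]1=O`: C5-C7 and C3-O8. As drawn, from left to right, this step is a [2+2] cycloaddition of two ketenes to a 4-alkylidene beta-lactone (the diketene type).

The partner that supplies C7 and O8 is chloroketene, `ClC=[C:7]=[O:8]`. In this molecule C7 is the central carbon of the ketene unit, doubly bonded on one side to O8 and on the other to a carbon that carries one chlorine and one hydrogen. The chlorine therefore stands on the atom next to C7, and C7 itself bears no substituent of its own. The other partner, `CO[C:5](C)=[C:3]=O`, is also a ketene. Its central carbon is C3, doubly bonded to an oxygen that carries no label and takes no part in the bond changes. Its terminal carbon is C5, which bears a methoxy group and a methyl group and no hydrogen.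

Each ketene brings two neighbouring atoms to the step: C5 and C3 from one, C7 and O8 from the other. C5-C7 forms between the substituted terminal carbon of one partner and the central carbon of the other. C3-O8 forms between the central carbon of the first partner and the oxygen of chloroketene. No bond breaks outright. C5-C3 drops to a single bond, and C7-O8 drops to a single bond.

The product, `CO[C@@:5]1(C)/[C:7](=C\Cl)[O:8][C:3]1=O`, contains a four-membered ring. Going round that ring, one meets C5, C7, O8 and C3. C3 keeps its unlabelled oxygen as a carbonyl outside the ring and is now bonded to O8, which makes the ring an ester group. C7 is bonded to C5 and O8 and keeps its double bond to the chlorine-bearing carbon, now an exocyclic double bond, with the chlorine and the hydrogen still in place on that carbon. C5 now has four single bonds, to the methoxy group, the methyl group, C3 and C7. These are four different substituents, and the product is drawn with a defined configuration at C5 and at the exocyclic double bond.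

How far a bond has come means the share that it has made of its change in Wiberg bond order between the path's two ends; energies are electronic, at B3LYP-D3(BJ)/def2-SVP, in the gas phase, counted from the complex of the two partners. 15.5 kcal/mol up to the saddle point, -37.4 kcal/mol from end to end of the path. The saddle point has C5-C7 at 1.97 Å (bond order 0.41) and C3-O8 at 2.44 Å (bond order 0.10). The 251 steps of its class, computed alike, have a median of 33% for how far the two forming bonds have come at the saddle point, and eight of ten lie between 26% and 44%; here it is 26% on the mean: this step lies at the lower edge of that span. Up to a reaction energy of -30.8 kcal/mol, their median, these steps make up the more downhill half, with saddle points at a median of 28%; the other half at 39%: in this class the bonds have come less far at the saddle points of the more downhill steps; this step is of the more downhill half. Three classes, computed alike and ordered by their median reaction energies, each with that median and, behind it, the median of how far the bonds have come at its saddle points: 3,848 steps of the kind a Diels-Alder reaction: -34.9 kcal/mol, 35%; this step's own class, 251 steps: -30.8 kcal/mol, 33%; 210 steps of the kind an electrocyclic ring opening of a cyclobutene: -9.5 kcal/mol, 45%. Of every 100 steps of this step's class 97 have the bond in C5-C7's place further along at the saddle point, 0 the one in C3-O8's place, and in 3 the two are level or no call can be made; in this step C5-C7 is the further along.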